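`C/[N+:10]([CH2-:5])=[CH:1]/[C:2](C)=[O:6].C[Se][CH:9]=[CH2:3]>>C[Se][C@@H:9]1[CH2:5][N:10](C)[C@H:1]([C:2](C)=[O:6])[CH2:3]1`

`C=C/[CH:1]=[N+:10](/C)[CH2-:5].C[Se][CH:9]=[CH2:3]>>C=C[C@H:1]1[N:10](C)[CH2:5][C@@H:9]([Se]C)[CH2:3]1`

The pair shown is made of two reactions of a single class: each time, from left to right as drawn, a 1,3-dipolar cycloaddition of an azomethine ylide to an alkene.

One change separates the two structures: the acetyl member carries an acetyl group on C1 of the ylide, and the vinyl member carries a vinyl group there.

Left-hand side, each member: two separate molecules. One is the azomethine ylide, with N10 joined by a double bond to C1 and by a single bond to the methylene end C5, positive charge on N10, negative charge on C5. The other is the alkene, with its methylseleno group on C9. Right-hand side, each member: one neutral molecule, a five-membered ring running C1, C3, C9, C5, N10.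

New on the right, in both members: C1-C3 and C5-C9, two bonds that form. C3-C9 drops to a single bond, and the carbon-nitrogen double bond of the ylide is a single bond on the right. The two formal charges are gone.

On the left the changed group sits on C1, the ylide carbon with the double bond to N10. On the right it sits on C1 again, now a ring carbon bonded to C3 and N10. That is an atom whose bonds change, on each side. The group's own bonds are drawn alike on both sides.

Lower means further towards the negative; at 1.0 kcal/mol or less apart, two reaction energies are too close to call; right-hand side less left-hand side, taken between the separate, relaxed molecules of the two sides: that is either member's reaction energy; gas phase and electronic energy are common to the four reaction energies; the structures of reactants and products were optimised once, at B3LYP-D3(BJ)/def2-SVP, and both levels use them.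

For the reaction energy at B3LYP-D3(BJ)/def2-SVP the calculation returns -50.1 kcal/mol for the acetyl member and -60.7 kcal/mol for the vinyl member; the vinyl member's reaction energy is the lower of the two, by 10.6 kcal/mol.

Taken at B3LYP-D3(BJ)/def2-TZVP, the reaction energy is -42.5 kcal/mol in the acetyl member's case and -53.7 kcal/mol in the vinyl member's; the two differ by 11.2 kcal/mol, with the vinyl member the lower.

The vinyl member's reaction energy less the acetyl member's equals the energy of an exchange on paper, in which the vinyl member's reaction runs forwards and the acetyl member's backwards.

On going from B3LYP-D3(BJ)/def2-SVP to B3LYP-D3(BJ)/def2-TZVP the reaction energy of the acetyl member shifts by +7.6 kcal/mol, the one of the vinyl member by +7.0 kcal/mol: the difference goes from -10.6 kcal/mol to -11.2 kcal/mol, a change of 0.6 kcal/mol.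

For 603 counted pairs from 487 reactions of the class, the median shift of a reaction energy is 6.9 kcal/mol in size, the median change of a difference 0.5 kcal/mol; eight in ten differences change by 1.1 kcal/mol or less; for the 488 pairs that can be ranked at B3LYP-D3(BJ)/def2-SVP, the ranking at B3LYP-D3(BJ)/def2-TZVP is the same in 441, reversed in none and too close to call in 47; this pair was itself counted for the class.

For a pair of the class that was not counted, no correction is applied: the difference at B3LYP-D3(BJ)/def2-SVP is taken over at B3LYP-D3(BJ)/def2-TZVP, and eight times out of ten that misses by 1.1 kcal/mol or less; the ranking is kept in 441 of 488 ranked pairs; for a single reaction energy the median shift is 6.9 kcal/mol: at least twice a difference's 0.5 kcal/mol; agreement between the two settings is counted; the accuracy of either level is a separate matter.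

The rule, applied to this pair, misses by 0.6 kcal/mol, within the 1.1 kcal/mol allowed; the vinyl member stays the lower member, at B3LYP-D3(BJ)/def2-SVP and at B3LYP-D3(BJ)/def2-TZVP.

How often such an estimate holds was counted on some computed cases of the class; for further cases it may hold less often.

On the same geometries the more reliable ωB97M-V/def2-TZVP gives reaction energies of -55.1 kcal/mol for the acetyl member and -68.4 kcal/mol for the vinyl member.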